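Start with the drawing, and look at what sits on the reacting atoms: `COC(=O)[N:8]=[N+:5]=[N-:6].C1COC([C:3]#[CH:1])O1>>COC(=O)[n:8]1[n:5][n:6][cH:1][c:3]1C1OCCO1`. In the azide, N8 carries the ester group, N5 is the middle nitrogen and N6 is the bare end. In the alkyne, C3 carries the cyclic acetal, and C1 carries only its hydrogen. Which bonds must form? N8-C3 and N6-C1. In the product, the ester group and the cyclic acetal therefore stand on neighbouring ring atoms.

The step drawn here, read from left to right, is a 1,3-dipolar cycloaddition of an azide to an alkyne.

How high should the barrier be? The forecaster reasoned that azide and alkyne would both have to bend out of linearity, and that this distortion would set the barrier more than charge transfer. The forecaster argued that the ester group would pull electron density out of the azide and make it a better partner. It thought the orbital match for this orientation would be somewhat less favourable. The net result should be a barrier somewhat below that of a plain alkyl azide on a plain alkyne.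

And what about the far end of the path? The forecaster expected the gain to come from trading two pi bonds and the weak dipole for two sigma bonds and the new ring. It reasoned that the ester on the ring nitrogen would trim that gain, and that the adjacent substituents would cost some more.

Now you can turn to the calculation. What follows is electronic energy at ωB97M-V/def2-TZVP on geometries from B3LYP-D3(BJ)/def2-SVP in the gas phase, with each barrier counted from the complex of the two partners, wherever nothing else is named. The saddle point stands at a 24.8 kcal/mol barrier in electronic energy above the complex of the two partners at ωB97M-V/def2-TZVP//B3LYP-D3(BJ)/def2-SVP in the gas phase. The blind forecast of 25.0 kcal/mol for the barrier in electronic energy above the complex of the two partners at ωB97M-V/def2-TZVP//B3LYP-D3(BJ)/def2-SVP in the gas phase proved 0.2 kcal/mol too high, which counts as a hit.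

What happens as you move away from the bare electronic energy? The first stop is a 24.8 kcal/mol barrier in electronic energy with zero-point energy above the complex of the two partners at ωB97M-V/def2-TZVP//B3LYP-D3(BJ)/def2-SVP in the gas phase. The next stop is a 23.9 kcal/mol barrier in enthalpy above the complex of the two partners at ωB97M-V/def2-TZVP//B3LYP-D3(BJ)/def2-SVP in the gas phase. Then comes a 26.7 kcal/mol barrier in free energy (harmonic, 1 atm) above the complex of the two partners at ωB97M-V/def2-TZVP//B3LYP-D3(BJ)/def2-SVP in the gas phase. A different treatment of the vibrations brings a 26.0 kcal/mol barrier in free energy (low modes after Grimme, 1 atm) above the complex of the two partners at ωB97M-V/def2-TZVP//B3LYP-D3(BJ)/def2-SVP in the gas phase. A standard state is the reference pressure or concentration to which a free energy refers, for every species taking part. Switching that reference gives a 26.7 kcal/mol barrier in free energy (harmonic, 1 M) above the complex of the two partners at ωB97M-V/def2-TZVP//B3LYP-D3(BJ)/def2-SVP in the gas phase, and the other treatment of the vibrations gives a 26.0 kcal/mol barrier in free energy (low modes after Grimme, 1 M) above the complex of the two partners at ωB97M-V/def2-TZVP//B3LYP-D3(BJ)/def2-SVP in the gas phase.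

What if you keep the structures and change the method? Keeping the structures of the saddle point and of the minima on both sides as B3LYP-D3(BJ)/def2-SVP gave them, the barrier in electronic energy above the complex of the two partners in the gas phase is 19.8 kcal/mol at B3LYP-D3(BJ)/def2-SVP, 18.1 kcal/mol at B3LYP-D3(BJ)/6-31G(d), 21.2 kcal/mol at PBE0-D3(BJ)/def2-TZVP, 26.1 kcal/mol at ωB97X-D/def2-TZVP and 24.8 kcal/mol at ωB97M-V/def2-TZVP. One at a time, in electronic energy in the gas phase, the change from B3LYP-D3(BJ)/def2-SVP to B3LYP-D3(BJ)/6-31G(d)//B3LYP-D3(BJ)/def2-SVP lowers the barrier, counted from the complex of the two partners, by 1.7 kcal/mol. Next, in electronic energy in the gas phase, the change from B3LYP-D3(BJ)/def2-SVP to PBE0-D3(BJ)/def2-TZVP//B3LYP-D3(BJ)/def2-SVP raises the barrier, counted from the complex of the two partners, by 1.4 kcal/mol. Last, in electronic energy in the gas phase, the change from B3LYP-D3(BJ)/def2-SVP to ωB97X-D/def2-TZVP//B3LYP-D3(BJ)/def2-SVP raises the barrier, counted from the complex of the two partners, by 6.3 kcal/mol.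

Where does the step lead? The step shows a reaction energy that comes to -60.9 kcal/mol in electronic energy between the minima at the two ends of the path at B3LYP-D3(BJ)/def2-SVP in the gas phase. It also shows a reaction energy that comes to -61.3 kcal/mol in electronic energy between the minima at the two ends of the path at ωB97M-V/def2-TZVP//B3LYP-D3(BJ)/def2-SVP in the gas phase. The blind forecast of -61.0 kcal/mol for the reaction energy in electronic energy between the minima at the two ends of the path at ωB97M-V/def2-TZVP//B3LYP-D3(BJ)/def2-SVP in the gas phase proved 0.3 kcal/mol too high, which counts as a hit.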